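`Br[c:8]1[cH:7][cH:9]o[cH:5]1.C1CC1[CH:4]=[O:6]`

Six atoms make up the ring in which everything happens: C4 and O6 of the aldehyde `[O:6]=[CH:4]C1CC1`, and C5, C8, C7 and C9 of the bromofuran `Br[c:8]1[cH:7][cH:9]o[cH:5]1`. Read off the drawn structures, C5-C4 forms and C9-O6 forms. C8-C7 rises to a double bond, while C5-C8, C7-C9 and C4-O6 each drop to a single bond. The product is the bicycle `BrC1=C[C@@H]2O[C@H]1[C@H](C1CC1)O2`, and the transition state is the endo one.

How high is the climb to that saddle point? And how much does the answer depend on what kind of number is quoted? A convention comes before any figure: barriers are counted from the separated molecules; unless something else is named they are given in electronic energy, in the gas phase, at ωB97M-V/def2-TZVP//B3LYP-D3(BJ)/def2-SVP. On those terms the calculation finds a barrier in electronic energy above the separated molecules at ωB97M-V/def2-TZVP//B3LYP-D3(BJ)/def2-SVP in the gas phase that comes to 26.5 kcal/mol.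

Now the kind of energy, one step at a time. With vibrations in their ground state included, the same saddle point has a barrier in electronic energy with zero-point energy above the separated molecules at ωB97M-V/def2-TZVP//B3LYP-D3(BJ)/def2-SVP in the gas phase that comes to 28.0 kcal/mol. Thermal terms come next, and going from electronic energy to enthalpy at B3LYP-D3(BJ)/def2-SVP in the gas phase moves the barrier, counted from the separated molecules, by 0.7 kcal/mol, which counts as about the same. What does the free energy do? Here going from electronic energy to free energy (harmonic, 1 atm) at B3LYP-D3(BJ)/def2-SVP in the gas phase raises the barrier, counted from the separated molecules, by 14.9 kcal/mol. The softest vibrations can also be handled in a way of their own. Treated that way, the step shows a barrier in free energy (low modes after Grimme, 1 atm) above the separated molecules at ωB97M-V/def2-TZVP//B3LYP-D3(BJ)/def2-SVP in the gas phase that comes to 41.8 kcal/mol. The standard state of a free energy for dissolved species is a fixed concentration of one mole per litre for every species. Quoted that way, the computed figure is a barrier in free energy (low modes after Grimme, 1 M) above the separated molecules at ωB97M-V/def2-TZVP//B3LYP-D3(BJ)/def2-SVP in the gas phase that comes to 39.9 kcal/mol.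

The other thing to vary is the level, with the structures kept as they are. Set side by side, on the geometries optimised at B3LYP-D3(BJ)/def2-SVP, the saddle point's and those of the minima on both sides, the barrier in electronic energy above the separated molecules in the gas phase comes to 25.4 kcal/mol at B3LYP-D3(BJ)/def2-SVP, 32.0 kcal/mol at B3LYP/6-31G(d), 24.5 kcal/mol at B3LYP-D3(BJ)/6-31G(d), 21.5 kcal/mol at PBE0-D3(BJ)/def2-SVP and 26.5 kcal/mol at ωB97M-V/def2-TZVP. Against the level of the geometry itself, going from B3LYP-D3(BJ)/def2-SVP to B3LYP/6-31G(d)//B3LYP-D3(BJ)/def2-SVP, in electronic energy in the gas phase, raises the barrier, counted from the separated molecules, by 6.7 kcal/mol. With the correction term back in place, going from B3LYP-D3(BJ)/def2-SVP to B3LYP-D3(BJ)/6-31G(d)//B3LYP-D3(BJ)/def2-SVP, in electronic energy in the gas phase, moves the barrier, counted from the separated molecules, by 0.9 kcal/mol, which counts as about the same. For the other functional, going from B3LYP-D3(BJ)/def2-SVP to PBE0-D3(BJ)/def2-SVP//B3LYP-D3(BJ)/def2-SVP, in electronic energy in the gas phase, lowers the barrier, counted from the separated molecules, by 3.8 kcal/mol.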